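Look at the reactant with me, `O=[N+]([O-])c1ccc([C@@H:1]2[CH:7]=[CH:5][CH:8]=[CH:2]2)cc1`, and read what sits around the reacting atoms. C1 is a ring carbon of a five-membered carbocycle, and it carries two things besides its ring neighbours: the hydrogen H1 and the para-nitrophenyl group. Its neighbours in the ring are C7 on one side and C2 on the other. C7 is doubly bonded to C5, C8 is doubly bonded to C2, and C5-C8 is the single bond between the two double bonds.

What has happened in the product, `O=[N+]([O-])c1ccc([C:1]2=[CH:7][CH:5]=[CH:8][CH2:2]2)cc1`? The former H1 now sits on C2, the neighbour of the carbon it left. So H1-C1 breaks and H1-C2 forms. The ring bonds are redrawn along with it. C1-C7 rises to a double bond, and C5-C8 rises to a double bond. C7-C5 drops to a single bond, and C8-C2 drops to a single bond. The carbon that bears the aryl group has become part of the diene, and C2 has become the methylene carbon.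

That is all the drawing tells you. How high is the barrier for this hydrogen shift? And how does the number differ when the level of theory is changed while the structures are kept? The saddle point and the minima on both sides were optimised at B3LYP-D3(BJ)/def2-SVP, and every other level is a single point on those structures. One convention before any energy: barriers are counted from the reactant at its lowest located minimum; unless something else is named they are given in electronic energy, in the gas phase, at B3LYP-D3(BJ)/def2-SVP.

With the geometry's own level and then the others in turn, the barrier in electronic energy above the reactant at its lowest located minimum in the gas phase, always with the saddle point and the minima on both sides as optimised at B3LYP-D3(BJ)/def2-SVP, comes to 23.0 kcal/mol at B3LYP-D3(BJ)/def2-SVP, 24.8 kcal/mol at B3LYP/6-31G(d), 25.8 kcal/mol at B3LYP-D3(BJ)/6-31G(d), 24.4 kcal/mol at M06-2X/6-31G(d), 20.5 kcal/mol at PBE0-D3(BJ)/def2-SVP and 24.4 kcal/mol at ωB97M-V/def2-TZVP.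

What about the energy of the reaction itself? The geometry's own level yields a -8.0 kcal/mol reaction energy in electronic energy between the separate, relaxed molecules of the two sides at B3LYP-D3(BJ)/def2-SVP in the gas phase. For the next level the calculation finds a -8.7 kcal/mol reaction energy in electronic energy between the separate, relaxed molecules of the two sides at B3LYP/6-31G(d)//B3LYP-D3(BJ)/def2-SVP in the gas phase. With the dispersion term and the same basis set you get a -8.1 kcal/mol reaction energy in electronic energy between the separate, relaxed molecules of the two sides at B3LYP-D3(BJ)/6-31G(d)//B3LYP-D3(BJ)/def2-SVP in the gas phase. Then comes a -6.6 kcal/mol reaction energy in electronic energy between the separate, relaxed molecules of the two sides at M06-2X/6-31G(d)//B3LYP-D3(BJ)/def2-SVP in the gas phase. After it stands a -8.0 kcal/mol reaction energy in electronic energy between the separate, relaxed molecules of the two sides at PBE0-D3(BJ)/def2-SVP//B3LYP-D3(BJ)/def2-SVP in the gas phase. The last level of the series has a -5.1 kcal/mol reaction energy in electronic energy between the separate, relaxed molecules of the two sides at ωB97M-V/def2-TZVP//B3LYP-D3(BJ)/def2-SVP in the gas phase.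

Now the shifts of the barrier against the geometry's own level, in the same order. To begin, in electronic energy in the gas phase, the change from B3LYP-D3(BJ)/def2-SVP to B3LYP/6-31G(d)//B3LYP-D3(BJ)/def2-SVP raises the barrier, counted from the reactant at its lowest located minimum, by 1.8 kcal/mol. Next, in electronic energy in the gas phase, the change from B3LYP-D3(BJ)/def2-SVP to B3LYP-D3(BJ)/6-31G(d)//B3LYP-D3(BJ)/def2-SVP raises the barrier, counted from the reactant at its lowest located minimum, by 2.7 kcal/mol. Then, in electronic energy in the gas phase, the change from B3LYP-D3(BJ)/def2-SVP to M06-2X/6-31G(d)//B3LYP-D3(BJ)/def2-SVP raises the barrier, counted from the reactant at its lowest located minimum, by 1.4 kcal/mol. Going on, in electronic energy in the gas phase, the change from B3LYP-D3(BJ)/def2-SVP to PBE0-D3(BJ)/def2-SVP//B3LYP-D3(BJ)/def2-SVP lowers the barrier, counted from the reactant at its lowest located minimum, by 2.5 kcal/mol. And to close the series, in electronic energy in the gas phase, the change from B3LYP-D3(BJ)/def2-SVP to ωB97M-V/def2-TZVP//B3LYP-D3(BJ)/def2-SVP raises the barrier, counted from the reactant at its lowest located minimum, by 1.4 kcal/mol.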